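For the step `CC(=O)OC[C@:10]12[CH:7]=[CH:2][C@H:4]([CH2:3][CH2:1]1)[C:11](C#N)=[C:9]2C#N>>CC(=O)OC[c:10]1[cH:7][cH:2][cH:4][c:11](C#N)[c:9]1C#N.[CH2:3]=[CH2:1]`, what is "the barrier", and how many numbers can be quoted for its one saddle point?

Two bonds have to break, C10-C1 and C4-C3, and as drawn no bond forms between atoms that were apart. In `CC(=O)OC[C@:10]12[CH:7]=[CH:2][C@H:4]([CH2:3][CH2:1]1)[C:11](C#N)=[C:9]2C#N`, C10 and C4 are the two bridgeheads, and three bridges join them: C7-C2, a double bond; C11-C9, a double bond with a cyano group on each carbon; and C3-C1, a saturated two-carbon link. C10 carries the acetoxymethyl group and C4 a hydrogen. With C10-C1 and C4-C3 broken, C3-C1 rises to a double bond, and the saturated bridge leaves as `C=C`. The atoms C10, C7, C2, C4, C11 and C9 stay in one ring, the arene ring of `CC(=O)OC[c:10]1[cH:7][cH:2][cH:4][c:11](C#N)[c:9]1C#N`, with the acetoxymethyl group on C10 and the cyano groups on C9 and C11. The step drawn here, read from left to right, is a retro-Diels-Alder loss of an alkene from a bicyclooctadiene to an arene.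

Three questions are open. From which minimum is the climb counted? How far does the number move from one level of theory to another on the same geometries? And what does a continuum medium do to it?

As the convention of this answer, barriers are counted from the reactant at its lowest located minimum; unless something else is named they are given in electronic energy, in the gas phase, at ωB97M-V/def2-TZVP//B3LYP-D3(BJ)/def2-SVP. On that footing the calculation assigns the step a barrier in electronic energy above the reactant at its lowest located minimum at ωB97M-V/def2-TZVP//B3LYP-D3(BJ)/def2-SVP in the gas phase that comes to 37.0 kcal/mol. The path also has a minimum of its own at its reactant end, and this is a second place to start the count. Started there, the count yields a barrier in electronic energy above the minimum at the reactant end of the path at ωB97M-V/def2-TZVP//B3LYP-D3(BJ)/def2-SVP in the gas phase that comes to 36.0 kcal/mol.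

Next comes the level of theory, with every geometry kept. On the geometries optimised at B3LYP-D3(BJ)/def2-SVP, the saddle point's and those of the minima on both sides, the barrier in electronic energy above the reactant at its lowest located minimum in the gas phase comes to 30.4 kcal/mol at B3LYP-D3(BJ)/def2-SVP, 30.8 kcal/mol at B3LYP/6-31G(d), 27.6 kcal/mol at B3LYP-D3(BJ)/def2-TZVP, 36.9 kcal/mol at ωB97X-D/def2-TZVP and 37.0 kcal/mol at ωB97M-V/def2-TZVP. Three of these also stand as shifts. For the first, going from B3LYP-D3(BJ)/def2-SVP to B3LYP/6-31G(d)//B3LYP-D3(BJ)/def2-SVP, in electronic energy in the gas phase, moves the barrier, counted from the reactant at its lowest located minimum, by 0.3 kcal/mol, which counts as about the same. For the second, going from B3LYP-D3(BJ)/def2-SVP to B3LYP-D3(BJ)/def2-TZVP//B3LYP-D3(BJ)/def2-SVP, in electronic energy in the gas phase, lowers the barrier, counted from the reactant at its lowest located minimum, by 2.8 kcal/mol. For the third, going from B3LYP-D3(BJ)/def2-SVP to ωB97X-D/def2-TZVP//B3LYP-D3(BJ)/def2-SVP, in electronic energy in the gas phase, raises the barrier, counted from the reactant at its lowest located minimum, by 6.5 kcal/mol.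

The medium comes last, in four variants. In the first pair, going from the gas phase to a conductor-like polarizable continuum model of toluene at B3LYP-D3(BJ)/def2-SVP, in electronic energy, moves the barrier, counted from the reactant at its lowest located minimum, by 0.4 kcal/mol, which counts as about the same, and going from the gas phase to the SMD (solvation model based on density) continuum model of toluene at B3LYP-D3(BJ)/def2-SVP, in electronic energy, moves the barrier, counted from the reactant at its lowest located minimum, by 0.7 kcal/mol, which counts as about the same. In the second pair, going from the gas phase to a conductor-like polarizable continuum model of acetonitrile at B3LYP-D3(BJ)/def2-SVP, in electronic energy, moves the barrier, counted from the reactant at its lowest located minimum, by 0.8 kcal/mol, which counts as about the same, and going from the gas phase to the SMD (solvation model based on density) continuum model of acetonitrile at B3LYP-D3(BJ)/def2-SVP, in electronic energy, moves the barrier, counted from the reactant at its lowest located minimum, by 0.1 kcal/mol, which counts as about the same.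

Where does the step lead? The step has a reaction energy in electronic energy between the minima at the two ends of the path at B3LYP-D3(BJ)/def2-SVP in the gas phase that comes to -4.7 kcal/mol. It also has a reaction energy in electronic energy between the minima at the two ends of the path at ωB97M-V/def2-TZVP//B3LYP-D3(BJ)/def2-SVP in the gas phase that comes to -0.1 kcal/mol.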